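The bonds to be made and broken are named by the labels in `C1CC(C[S@H+:5][SiH2-:6])C1>>C1CC(C[S:5][SiH3:6])C1`: Si6-H5 forms and S5-H5 breaks. The step drawn here, read from left to right, is a shift of a hydrogen from sulfur to silicon in the Lewis adduct of a silylene with a single thiol molecule, the second half of the insertion into the S-H bond, computed in the gas phase. In the reactant, S5 is a positively charged sulfur with three neighbours: H5, Si6 and the methylene carbon of a cyclobutylmethyl group. It is drawn as a stereocentre with a defined configuration. Si6 carries the negative formal charge and bears two hydrogens beyond its link to S5. The methylene carbon joins the cyclobutane ring at one ring carbon, and the ring holds no other substituent. H5 is the migrating hydrogen, and as drawn in the reactant it is bonded to S5 alone. In the product, both formal charges are gone: S5 is a neutral sulfur with two neighbours and no stereocentre, and Si6 is a neutral silicon bearing three hydrogens, the former H5 among them. Harmonic frequencies, geometries and energies all come from B3LYP-D3(BJ)/def2-SVP; an ideal gas, 1 atm, 298.15 K; both barriers are heights above the reactant at its lowest located minimum; throughout this class one molecule passes through the saddle point. A free energy of activation holds more than the electronic barrier: the changes in zero-point energy and thermal enthalpy, and the entropy change times minus the temperature. In electronic energy the barrier is 16.2 kcal/mol, in free energy 14.0 kcal/mol: this step's correction comes to -2.2 kcal/mol. 141 steps counted for the class: a median correction of -2.2 kcal/mol, four in five between -2.8 kcal/mol and -1.7 kcal/mol; this step's correction lies inside that range. On a further step of the class take 2.2 kcal/mol off the electronic barrier and keep a margin of 0.6 kcal/mol: that held in at least four of five counted steps. For this step the median correction gives 14.0 kcal/mol, the computed barrier 14.0 kcal/mol: a gap of 0.0 kcal/mol, inside the margin.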